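I start from the drawing: `C[C:7](=O)[N:3](C)/[CH:8]=[N:4]/C1OCCO1>>C[C:7](=O)[N:4](C1OCCO1)/[CH:8]=[N:3]/C`. As drawn, from left to right, this step is a 1,3-shift of an acyl group between the two nitrogens of an amidine. In the reactant, N3 carries three groups: a methyl, the acetyl group and the amidine carbon C8. The acetyl carbon C7 bears a methyl and a carbonyl oxygen, and its third bond goes to N3. C8 bears one hydrogen, a single bond to N3 and a double bond to N4. N4 has one substituent besides C8, attached through a carbon that stands between two oxygens. That carbon belongs to a five-membered ring of three carbons and two oxygens. The two nitrogens are joined through C8 alone. In this step the C7-N3 bond breaks and the new C7-N4 bond forms. N3-C8 rises to a double bond, and C8-N4 drops to a single bond. In the product, `C/[N:3]=[CH:8]/[N:4]([C:7](C)=O)C1OCCO1`, N4 bears the acetyl group as well as its ring substituent, and N3 bears its methyl and the double bond to C8. Counted from the reactant at its lowest located minimum: electronic energies, gas phase, geometries from B3LYP-D3(BJ)/def2-SVP throughout. -1.1 kcal/mol: by so much this step's barrier moves from B3LYP/def2-SVP, 39.8 kcal/mol, to B3LYP-D3(BJ)/def2-SVP, 38.7 kcal/mol. Of its class 76 steps are computed alike: for them that move has a median of -0.2 kcal/mol, and eight of ten lie between -1.0 kcal/mol and +0.7 kcal/mol: this step lies under the lower end of that span. In the median the class hardly moves, by -0.2 kcal/mol: what matters is the allowance; take the barrier at B3LYP/def2-SVP of a next step computed alike and add the median of its class; the barrier at B3LYP-D3(BJ)/def2-SVP should lie within 0.9 kcal/mol of that: eight of ten or more of the counted steps lay inside. This step's own barriers, 39.8 kcal/mol at B3LYP/def2-SVP and 38.7 kcal/mol at B3LYP-D3(BJ)/def2-SVP, differ by 1.1 kcal/mol; adding the median gives 39.6 kcal/mol and leaves 0.9 kcal/mol: within the allowance; that allowance is the span's longer side from the median: a step can lie beyond the end nearer the median and within the allowance. The 76 steps counted do not include this step.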